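Hydrogen atoms, one methyl group and one isopropyl group are the only substituents on the reacting atoms of this reaction as drawn: `[CH:1]#[N+:6][NH-:3].CC(C)/[CH:9]=[CH:2]/C>>CC(C)[C@@H:9]1[CH:1]=[N:6][NH:3][C@H:2]1C`.

The step drawn here, read from left to right, is a 1,3-dipolar cycloaddition of a nitrile imine to an alkene.

What does the nitrile imine `[CH:1]#[N+:6][NH-:3]` carry? Its carbon end, C1, bears one hydrogen and is joined to N6 by a triple bond. N6 bears no hydrogen and a formal positive charge. N3, the nitrogen end, is joined to N6 by a single bond and bears one hydrogen and a formal negative charge. The molecule has three heavy atoms, and all three take part in the bond changes.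

And the alkene `CC(C)/[CH:9]=[CH:2]/C`? Its double bond joins C9 and C2. C9 bears one hydrogen and the isopropyl group, C2 one hydrogen and the methyl group, and these two groups are drawn trans across the double bond. Neither alkene carbon bears a charge.

Which atoms of the two molecules are linked? Two bonds form. C1-C9 joins the carbon end of the nitrile imine to the alkene carbon with the isopropyl group. N3-C2 joins the nitrogen end to the alkene carbon with the methyl group.

What becomes of the multiple bonds? C1-N6 drops to a double bond, and C9-C2 drops to a single bond.

What is new in the product `CC(C)[C@@H:9]1[CH:1]=[N:6][NH:3][C@H:2]1C`? It has a ring of five atoms, closed by C1-C9 and N3-C2, and it carries no formal charge. C1 now bears its hydrogen, the double bond to N6 and the bond to C9; N3 bears its hydrogen and the bond to C2. C9 and C2 are now drawn as stereocentres, each with its hydrogen and its group.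

In this class two molecules meet at the saddle point; level, geometries and harmonic frequencies: B3LYP-D3(BJ)/def2-SVP; ideal gases, 298.15 K, 1 atm each; barriers count from the separated molecules. Added here are the changes in zero-point energy and thermal enthalpy and the entropy term, which is minus the temperature times the change in entropy. This reaction's barrier: 6.2 kcal/mol in electronic energy, 19.4 kcal/mol in free energy; the correction is +13.2 kcal/mol. By itself the entropy term is +12.4 kcal/mol: two molecules that moved freely are one unit at the saddle point, and that motion is now vibration. 176 reactions counted for the class: a median correction of +13.2 kcal/mol, four in five between +12.5 kcal/mol and +14.3 kcal/mol; here it lies inside that range. A margin of 1.1 kcal/mol around the electronic barrier plus 13.2 kcal/mol took in at least four in five of these reactions: keep it for a further reaction. 6.2 kcal/mol plus 13.2 kcal/mol makes 19.4 kcal/mol; computed: 19.4 kcal/mol; the gap, 0.0 kcal/mol, lies inside the margin.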